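Which bonds change in the step `CC[CH:2]=[C:9]=O.CO[CH:6]=[C:7]=O>>CC[C@@H:2]1[C:9](=O)[C@@H:6](OC)[C:7]1=O`, and how high is its barrier?

Two bonds form, C2-C7 and C9-C6. C2-C9 drops to a single bond, and C6-C7 drops to a single bond. No bond is lost outright, so all four changes sit among the same four carbon atoms.

The two reactants are ketenes. In `CC[CH:2]=[C:9]=O`, C2 carries an ethyl group and one hydrogen, and C9 carries the oxygen. In `CO[CH:6]=[C:7]=O`, C6 carries a methoxy group and one hydrogen, and C7 carries the oxygen. Each new bond joins the hydrogen-bearing carbon of one ketene to the oxygen-bearing carbon of the other: C2 joins C7, and C6 joins C9.

In the product `CC[C@H:2]1[C:7](=O)[C@H:6](OC)[C:9]1=O`, the ring runs C2, C9, C6, C7 and back to C2, a four-membered carbon ring. Every ring bond links a carbonyl carbon to a carbon bearing a hydrogen. C9 and C7 share no bond, and neither do C2 and C6. The two carbon-oxygen double bonds stand on both sides of the arrow, and each carbonyl group of the product is the one its ketene brought. The ethyl group stays on C2 and the methoxy group stays on C6.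

Neighbour counts say where the new bonds land. C9 has two neighbours in its reactant, C2 and oxygen, and three in the product, with C6 added. C7 likewise has two, C6 and oxygen, and three with C2 added. C2 and C6 each go from three neighbours to four, and each is a stereocentre in the product as drawn. Two ketenes thus become one ring in the same step.

Each number in a solvent rests on single points at the gas-phase geometries, in electronic energy at B3LYP-D3(BJ)/def2-SVP, and is set against the gas phase; the barrier is counted from the complex of the two partners; up to 0.5 kcal/mol counts as about the same. The calculation gives a barrier of 9.6 kcal/mol in the gas phase. For acetonitrile, the conductor-like model lowers the barrier by 5.0 kcal/mol; SMD lowers it by 5.4 kcal/mol. For toluene, the conductor-like model lowers the barrier by 2.7 kcal/mol; SMD lowers it by 2.4 kcal/mol. Acetonitrile leaves the barrier 2.3 kcal/mol below where toluene leaves it, both in the conductor-like model. The charges are IAO charges. The labelled atoms are C2 and C9 of one ketene and C6 and C7 of the other, and at them C2-C7 and C9-C6 form, and C2-C9 and C6-C7 drop to single bonds. The labelled atoms bear 0.15 e less charge, whatever its sign, at the transition state than at the reactant end of the path. Take 100 steps computed alike whose labelled atoms bear over 0.10 e less charge, signs aside, at the transition state: acetonitrile in the conductor-like model lowers the barrier in 31 of them, leaves it about the same in 36 and raises it in 33; this step is among the 31 with the lower barrier; in SMD acetonitrile lowers this step's barrier.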